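The two partners are `O=CO` and `C=C(C)C(C)O`, and the whole step with its labels is `O[CH:6]=[O:8].C=[C:4](C)[CH:2](C)[OH:5]>>C[CH:2]=[O:5].C=[C:4](C)[CH:6](O)[OH:8]`. In the acid partner, C6 bears a hydrogen, a hydroxyl group and the doubly bonded oxygen O8. In the alcohol partner, C2 bears a methyl group, the hydroxyl oxygen O5 with its hydrogen H5, and the alkenyl carbon C4. C4 in turn bears a methyl group and a terminal methylene group. Two bonds form and two break. C6-C4 forms and O8-H5 forms. C4-C2 breaks and H5-O5 breaks. As drawn, C2-O5 rises to a double bond and C6-O8 drops to a single bond. The products are `C[CH:2]=[O:5]` and `C=[C:4](C)[CH:6](O)[OH:8]`. The alkenyl group has moved from C2 to C6, and H5 has moved from O5 to O8. The reacting atoms C2, O5, H5, O8, C6 and C4 form a ring of six atoms at the transition state.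

From the structures alone, the forecaster reasoned that the rupture of the carbon-carbon bond would be the costly part. The forecaster thought that nothing in the drawn molecule weakens this bond. The shift of the hydrogen between the two oxygens was expected to cost much less. The forecaster therefore expected the hydrogen to settle on O8 before C4 attaches to C6. The carbon skeleton should then reorganise only in a second part of the motion, so that the path would run in two stages around a single transition state. The forecaster reasoned that the heavy-atom motion would come last and carry the cost, so that the transition state should be late. For a neutral, uncatalysed transfer of this kind the forecaster expected a large activation energy.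

Two conventions come before the numbers. For the energies, energies are given in electronic energy at B3LYP-D3(BJ)/def2-SVP in the gas phase, unless something else is named, and a barrier is counted from the complex of the two partners. For the bonds, by bond order is meant the Wiberg bond order in the IAO basis.

What to look at on the path is the four changing bonds of the ring, taken at the top of the profile and then near the product end. At the top, at 50% of the stretch of the path in which the bonds change the electronic energy at B3LYP-D3(BJ)/def2-SVP in the gas phase is 65.6 kcal/mol above the complex of the two partners, with C6-C4 at 1.79 Å (bond order 0.62), O8-H5 at 1.31 Å (0.34), C4-C2 at 1.91 Å (0.53), H5-O5 at 1.10 Å (0.53). As to its place, the transition state lies at 50% of the stretch of the path in which the bonds change. The blind forecast that the transition state would be late does not hold: judged by how far the bond changes have come, the transition state is central.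

The height of this point is the next question. The calculation gives a barrier in electronic energy above the complex of the two partners at B3LYP-D3(BJ)/def2-SVP in the gas phase that comes to 65.6 kcal/mol. A single-point energy on the same geometry yields a barrier in electronic energy above the complex of the two partners at ωB97M-V/def2-TZVP//B3LYP-D3(BJ)/def2-SVP in the gas phase that comes to 69.6 kcal/mol. On the height, the blind forecast of 45.0 kcal/mol for the barrier in electronic energy above the complex of the two partners at B3LYP-D3(BJ)/def2-SVP in the gas phase was 20.6 kcal/mol too low.

How do the bond changes relate to one another? For the breaking carbon-carbon bond and the new bond to hydrogen, along the path C4-C2 and O8-H5 change together. Concerning the sequence of the two forming bonds, the blind forecast that O8-H5 would change before C6-C4 along the path has the numbers leaning against it: they put C6-C4 ahead at the transition state, though not by enough on every measure for a firm call. The forecast that the path would run in two stages does not hold: the path runs in one stage.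

What remains to inspect is the product end, where the separation of C4 from C2 and the position of H5 between the two oxygens are the things to read: at 97% of the stretch of the path in which the bonds change the electronic energy at B3LYP-D3(BJ)/def2-SVP in the gas phase is 30.5 kcal/mol above the complex of the two partners, with C6-C4 at 1.55 Å (bond order 0.95), O8-H5 at 0.99 Å (0.73), C4-C2 at 2.45 Å (0.07), H5-O5 at 1.57 Å (0.14).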